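`C=[C:6](N)[N+:7](=C)/C([O-])=[N:1]/O`

Two bonds to deal with. N1-C6 forms. C6-N7 breaks. That is the whole ledger of σ bonds formed and broken in this step.

Let me look at the reactant, `C=[C:6](N)[N+:7](=C)/C([O-])=[N:1]/O`. C6 is a vinylic carbon. It carries an amino group and a terminal methylene, and it is bonded to N7. N7 has a formal positive charge and a double bond to a methylene of its own. N7 is also bonded to the central carbon, which bears the negatively charged oxygen and a double bond to N1. N1 carries the hydroxyl group.

Now the product, `C=[C:6](N)[N:1](O)C(=O)[N:7]=C`. C6 sits on N1, still with its amino group and its methylene. The central carbon is drawn as a carbonyl. N7 is neutral and keeps its methylene double bond. The formal charges are gone.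

So C6 moves from one nitrogen to the other, across the central carbon. I count the atoms involved: N1, the central carbon, N7, C6. At the saddle point the reacting atoms form a ring of four atoms.

The saddle point and the minima on both sides were optimised at B3LYP-D3(BJ)/def2-SVP. The other levels are single points on those structures.

My questions. How high is the barrier for this migration? How much does the number move when the dispersion term is left out? How much does it move when the level is changed altogether?

I need a convention before any energy: what follows is electronic energy at B3LYP-D3(BJ)/def2-SVP in the gas phase wherever nothing else is named, with each barrier counted from the minimum at the reactant end of the path.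

Shifts come before barriers. I start with the dispersion term: at B3LYP-D3(BJ)/def2-SVP, in electronic energy, the D3(BJ) dispersion term moves the barrier, counted from the minimum at the reactant end of the path, by 0.1 kcal/mol, which counts as about the same.

Then the change of level, and here the calculation says that going from B3LYP-D3(BJ)/def2-SVP to ωB97M-V/def2-TZVP//B3LYP-D3(BJ)/def2-SVP, in electronic energy in the gas phase, raises the barrier, counted from the minimum at the reactant end of the path, by 2.2 kcal/mol.

Now the barriers themselves, in the same order. For the geometry's own level I write down a 39.9 kcal/mol barrier in electronic energy above the minimum at the reactant end of the path at B3LYP-D3(BJ)/def2-SVP in the gas phase.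

With the dispersion term taken away, the single points give a 39.8 kcal/mol barrier in electronic energy above the minimum at the reactant end of the path at B3LYP/def2-SVP//B3LYP-D3(BJ)/def2-SVP in the gas phase.

The remaining level comes out with a 42.1 kcal/mol barrier in electronic energy above the minimum at the reactant end of the path at ωB97M-V/def2-TZVP//B3LYP-D3(BJ)/def2-SVP in the gas phase.

What about the energy between the two minima? I take the levels in the same order again. The optimisation level yields a -20.2 kcal/mol reaction energy in electronic energy between the minima at the two ends of the path at B3LYP-D3(BJ)/def2-SVP in the gas phase.

Next I note a -20.9 kcal/mol reaction energy in electronic energy between the minima at the two ends of the path at B3LYP/def2-SVP//B3LYP-D3(BJ)/def2-SVP in the gas phase.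

The third entry is a -20.8 kcal/mol reaction energy in electronic energy between the minima at the two ends of the path at ωB97M-V/def2-TZVP//B3LYP-D3(BJ)/def2-SVP in the gas phase.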